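How high is the barrier, and how do the bonds change along the path, in the reaction `[H]/[N:8]=[C:1](\C)N.C[CH2:9][NH:7]O>>C[CH:1](N)[NH2:8].C/[CH:9]=[N:7]\O`?

In the first reactant, `[H]/[N:8]=[C:1](\C)N`, C1 carries a methyl group and an amino group and is doubly bonded to N8, which bears one hydrogen. In the second reactant, `C[CH2:9][NH:7]O`, C9 carries a methyl group, the hydrogen H9 and a further hydrogen, and it is singly bonded to N7. N7 bears a hydroxyl group and the hydrogen H7. Two bonds form and two break: C1-H9 and N8-H7 form, while C9-H9 and H7-N7 break. C9-N7 rises to a double bond and C1-N8 drops to a single bond. At the transition state the reacting atoms form a ring of six atoms.

The forecaster reasoned that H7 would travel as a proton to N8 while H9 would travel with its electron pair to C1. The forecaster thought that the first reactant would be a strong base at N8 and only a weak electrophile at C1. From the structures one would expect the proton motion to lead, with H7-N7 changing before C1-H9. The forecaster reasoned that H7 on reaching N8 would make C1 a much better hydride acceptor. The two transfers should be strongly coupled through the six-membered ring, so the forecaster expected a single transition state in one stage. The forecaster judged the reaction roughly thermoneutral to mildly favourable and expected a central transition state. The forecaster inferred the barrier height from what such transfers to a carbon-nitrogen double bond would require.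

Now to the calculation. In what comes next, barriers are counted from the complex of the two partners; unless something else is named they are given in electronic energy, in the gas phase, at B3LYP-D3(BJ)/def2-SVP. By bond order is meant the Wiberg bond order in the IAO basis, by charge the IAO charge.

For H7 and H9 on the climb, at 25% of the stretch of the path in which the bonds change the electronic energy at B3LYP-D3(BJ)/def2-SVP in the gas phase is 42.7 kcal/mol above the complex of the two partners, with C1-H9 at 1.71 Å (bond order 0.16), N8-H7 at 1.19 Å (0.57), C9-H9 at 1.17 Å (0.76), H7-N7 at 1.47 Å (0.35).

Where does the transition state lie? The transition state comes at 36% of the stretch of the path in which the bonds change. As for its place, the blind forecast that the transition state would be central holds: judged by how far the bond changes have come, the transition state is central.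

How high is this saddle point? The calculation gives a barrier of 45.3 kcal/mol in electronic energy above the complex of the two partners at B3LYP-D3(BJ)/def2-SVP in the gas phase. Beside it stands a barrier of 52.3 kcal/mol in electronic energy above the complex of the two partners at ωB97M-V/def2-TZVP//B3LYP-D3(BJ)/def2-SVP in the gas phase. For the height of the climb, the blind forecast of 33.0 kcal/mol for the barrier in electronic energy above the complex of the two partners at B3LYP-D3(BJ)/def2-SVP in the gas phase came out 12.3 kcal/mol too low.

Do the bonds change together or one after the other? Along the path H7-N7 changes before C9-H9. H7-N7 is half changed at 22% of the stretch of the path in which the bonds change, and C9-H9 is half changed at 41% of that stretch. The blind forecast that H7-N7 would change before C1-H9 along the path has the numbers leaning in its favour: they put H7-N7 ahead, though not by enough on every measure for a firm call. Concerning the shape of the path, the forecast that the path would run in one stage holds: along the path the bonds change in one stage.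

For C1-H9 and C9-H9 then, at 49% of the stretch of the path in which the bonds change the electronic energy at B3LYP-D3(BJ)/def2-SVP in the gas phase is 39.5 kcal/mol above the complex of the two partners, with C1-H9 at 1.25 Å (bond order 0.66), N8-H7 at 1.04 Å (0.80), C9-H9 at 1.56 Å (0.24), H7-N7 at 1.73 Å (0.12). At 49% of that stretch the path is not yet at its end: the energy there lies 36.7 kcal/mol above the minimum at the product end of the path. The step has a 2.8 kcal/mol reaction energy in electronic energy between the minima at the two ends of the path at B3LYP-D3(BJ)/def2-SVP in the gas phase.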